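`C[N:10]=[C:7]=[N:8]c1ccco1.C[C:4](=[O:1])[OH:6]`

The carbodiimide unit places C7 between two nitrogen atoms: N10 carries a methyl group, and N8 carries a furan ring, attached through the ring carbon next to the ring oxygen. The acid partner has a methyl group on C4, the carbonyl oxygen O1 and the hydroxyl oxygen O6 are both bonded to C4, and H6 is bonded to O6. Written out with atom labels, the step is `C[N:10]=[C:7]=[N:8]c1ccco1.C[C:4](=[O:1])[OH:6]>>C/[N:10]=[C:7](/[NH:8]c1ccco1)[O:1][C:4](C)=[O:6]`. The step drawn here, read from left to right, is an addition of a carboxylic acid to a carbodiimide over a ring of six, giving the O-acylisourea.

Reading the two sides atom by atom, two bonds form, N8-H6 and C7-O1, and one breaks, O6-H6. N8-C7 drops to a single bond, O1-C4 drops to a single bond, and C4-O6 rises to a double bond. The acid thus joins C7 through its former carbonyl oxygen, while its former hydroxyl oxygen becomes the new carbonyl oxygen of the acyl group.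

The saddle point and the minima on both sides were optimised at B3LYP-D3(BJ)/def2-SVP, and every other level here is a single point on those geometries. What can be stated concerns this one saddle point alone. How high does its barrier stand at each level? And how far apart do the levels place the two ends of the path? The level is B3LYP-D3(BJ)/def2-SVP in the gas phase and the energies are given in electronic energy, unless something else is named; a barrier is counted from the complex of the two partners.

Two of the single-point levels share a functional and differ in basis set, and they are taken in turn. For this saddle point, set against B3LYP-D3(BJ)/def2-SVP, M06-2X/6-311+G(d,p)//B3LYP-D3(BJ)/def2-SVP raises the barrier, counted from the complex of the two partners, by 3.7 kcal/mol, both in electronic energy in the gas phase. With the second of these basis sets, set against B3LYP-D3(BJ)/def2-SVP, M06-2X/def2-TZVP//B3LYP-D3(BJ)/def2-SVP raises the barrier, counted from the complex of the two partners, by 3.0 kcal/mol, both in electronic energy in the gas phase. The remaining level brings another functional, and set against B3LYP-D3(BJ)/def2-SVP, ωB97X-D/def2-SVP//B3LYP-D3(BJ)/def2-SVP raises the barrier, counted from the complex of the two partners, by 1.3 kcal/mol, both in electronic energy in the gas phase.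

Now to the barriers themselves. For the same saddle point, the barrier in electronic energy above the complex of the two partners in the gas phase, always with the saddle point and the minima on both sides as optimised at B3LYP-D3(BJ)/def2-SVP, comes to 18.1 kcal/mol at B3LYP-D3(BJ)/def2-SVP, 21.8 kcal/mol at M06-2X/6-311+G(d,p), 21.1 kcal/mol at M06-2X/def2-TZVP and 19.4 kcal/mol at ωB97X-D/def2-SVP.

The two ends of the path remain, with the O-acylisourea on the product side. For the addition of the acid across C7, the calculation gives a reaction energy of -1.0 kcal/mol in electronic energy between the minima at the two ends of the path at B3LYP-D3(BJ)/def2-SVP in the gas phase. The first of the single-point levels assigns the step a reaction energy of -1.9 kcal/mol in electronic energy between the minima at the two ends of the path at M06-2X/6-311+G(d,p)//B3LYP-D3(BJ)/def2-SVP in the gas phase. The second assigns it a reaction energy of -2.5 kcal/mol in electronic energy between the minima at the two ends of the path at M06-2X/def2-TZVP//B3LYP-D3(BJ)/def2-SVP in the gas phase. The last single point, finally, assigns it a reaction energy of -4.5 kcal/mol in electronic energy between the minima at the two ends of the path at ωB97X-D/def2-SVP//B3LYP-D3(BJ)/def2-SVP in the gas phase.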